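Two bonds have to be made in `[CH:3]#[N+:8][S-:2].C1C[C:6](=[O:4])C1>>C1C[C:6]2(C1)[CH:3]=[N:8][S:2][O:4]2`: C3-C6 and S2-O4. The step drawn here, read from left to right, is a 1,3-dipolar cycloaddition of a nitrile sulfide to a carbonyl group. This way round is computed here as a rival to the other one; whether partners of these two kinds take it in an experiment is not said here. Partner A is `[CH:3]#[N+:8][S-:2]`, which bears S2, C3 and N8, and partner B is `[O:4]=[C:6]1CCC1`, which bears O4 and C6.

Start with what the drawing shows. In partner A, C3 carries one hydrogen and a triple bond to N8, which bears a formal plus charge, while S2 at the far end bears a formal minus charge. Partner B is a four-membered ring with one carbonyl group. Its carbon is C6 and its oxygen is O4.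

Nothing is drawn as broken outright, but C6-O4 drops to a single bond, and C3-N8 goes from a triple bond to a double bond as drawn. The new ring closes through C3, N8, S2, O4 and C6, and C6 becomes the atom shared by both rings.

That leaves several open questions. How far has each new bond come at the saddle point? Which partner gives up electrons? How high is the climb, and where does the step end?

Take the geometry of the saddle point. The optimised structure has C3-C6 at 1.95 Å and S2-O4 at 2.59 Å at the transition state. For comparison, the finished ring has a C3-C6 distance of 1.51 Å at the product end of the path and an S2-O4 distance of 1.73 Å. By bond order is meant the Wiberg bond order in the IAO basis, by charge the IAO charge, at B3LYP-D3(BJ)/def2-SVP. The two new contacts show C3-C6 with a bond order of 0.42 at the transition state and S2-O4 with a bond order of 0.23. C3-C6 has covered 43% of the way to its product bond order, and S2-O4 has covered 27% of the way to its product bond order. At the transition state, S2-O4 is less advanced than C3-C6. The two forming bonds have made 35% of their change in bond order on average at the transition state, and the saddle point is early. The path runs in one stage.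

Now the electrons. Partner A has given up 0.18 e of charge at the transition state, and partner B has taken up 0.18 e of charge at the transition state. The sulfur atom shows a charge of -0.07 e on S2 at the reactant end of the path, and at the saddle point it shows a charge of 0.22 e on S2 at the transition state. On the orbital side, the gap from the HOMO of partner A to the LUMO of partner B at B3LYP-D3(BJ)/def2-SVP, 5.5 eV, is smaller than the gap from the HOMO of partner B to the LUMO of partner A at B3LYP-D3(BJ)/def2-SVP, 6.1 eV.

Next comes the climb itself. Energies are given in electronic energy at ωB97M-V/def2-TZVP//B3LYP-D3(BJ)/def2-SVP in the gas phase, unless something else is named, and a barrier is counted from the separated molecules. The calculation gives a 21.1 kcal/mol barrier in electronic energy above the separated molecules at ωB97M-V/def2-TZVP//B3LYP-D3(BJ)/def2-SVP in the gas phase.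

Both partners have to bend to reach the saddle point, so what does each one pay? In the energy breakdown, the 17.2 kcal/mol of electronic energy to distort partner A, the 12.5 kcal/mol of electronic energy to distort partner B and the electronic interaction energy of -13.8 kcal/mol between them add up to the barrier of 15.9 kcal/mol in electronic energy above the separated molecules at B3LYP-D3(BJ)/def2-SVP in the gas phase.

And where does the step end? The spiro ring product lies at a -25.1 kcal/mol reaction energy in electronic energy between the separate, relaxed molecules of the two sides at ωB97M-V/def2-TZVP//B3LYP-D3(BJ)/def2-SVP in the gas phase.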